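`Fc1ccc([C@@H:5]2[CH2:4][CH:7]=[N:6]2)cc1`

Look at the carbon that carries the aryl group: C5 holds a para-fluorophenyl group and one hydrogen, and it is the stereocentre of the molecule. Its ring neighbours are N6 and the methylene carbon C4. The reactant, `Fc1ccc([C@@H]2CC=N2)cc1`, is a four-membered ring of three carbons and one nitrogen. With the reacting atoms labelled it reads `Fc1ccc([C@@H:5]2[CH2:4][CH:7]=[N:6]2)cc1`. Going round the ring from C5, the next atom is C4, which bears two hydrogens and no other group; then comes C7, which bears one hydrogen; then N6, which bears no hydrogen and no group, and N6 closes the ring back to C5. The double bond of the ring lies between C7 and N6. The fluorine sits on the benzene ring, para to the carbon joined to C5, and it is bonded to none of the reacting atoms.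

The whole change is written `Fc1ccc([C@@H:5]2[CH2:4][CH:7]=[N:6]2)cc1>>Fc1ccc(/[CH:5]=[N:6]\[CH:7]=[CH2:4])cc1`. In this one step, C4-C5 breaks, C4-C7 rises to a double bond, N6-C5 rises to a double bond, and C7-N6 drops to a single bond. No atom is gained or lost, and the product is an isomer of the reactant. The product, `[CH2:4]=[CH:7]/[N:6]=[CH:5]\c1ccc(F)cc1`, is an open chain of four atoms, C5, N6, C7 and C4, with a double bond at each end and a single bond in the middle. C4 is now a terminal methylene carbon with its two hydrogens. C7 keeps its hydrogen and stands between N6 and C4. The para-fluorophenyl group stays on C5, which keeps its hydrogen and is a stereocentre in the reactant and none in the product. The fluorine stays where it was on the benzene ring.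

As drawn, this reaction is a four-electron ring opening of a 1-azetine; a card of that class is counted over 44 such reactions that we have computed ourselves, each with a path that joins its two ends; all of them are computed here along the path that forms the new carbon-nitrogen double bond in the (Z) form, and start from a 1-azetine with a group at position 4, the saturated carbon on nitrogen. A barrier counts from the minimum at the reactant end of the path; all energies are electronic, at ωB97M-V/def2-TZVP//B3LYP-D3(BJ)/def2-SVP in the gas phase. Eight of ten barriers of the card lie between 35.7 kcal/mol and 42.9 kcal/mol; the median is 39.2 kcal/mol. Tried on its own members, each left out in turn, the median of the others misses the calculated barrier by 1.9 kcal/mol on the mean; 68% of these estimates lie within two kcal/mol. For this reaction the estimate, the median of the other members, is 39.2 kcal/mol. The calculation gives a barrier of 39.4 kcal/mol. Against the card's middle eight tenths this barrier lies inside the span. At 0.2 kcal/mol too low, the estimate's miss is smaller than the card's mean error of 1.9 kcal/mol. At the saddle point, for C4-C5 the card's middle eight tenths run from 2.13 Å to 2.17 Å, the card's estimate is 2.16 Å, the calculated length 2.17 Å. By how far its bonds have changed, this is a central transition state.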